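`C[C:7]#[N+:3][N-:8][C:1](c1ccccc1)=[CH2:2]`

The question is which bonds change in the step below and what its barrier comes to. A methyl group sits on C7 and a phenyl group on C1 in the reaction as drawn, `C[C:7]#[N+:3][N-:8][C:1](c1ccccc1)=[CH2:2]>>C[C:7]1=[N:3][N:8]=[C:1](c2ccccc2)[CH2:2]1`. The step drawn here, read from left to right, is a 1,5-electrocyclisation of an N-vinyl nitrile imine. The reactant is an open chain. C7 is joined by a triple bond to N3, which bears the formal positive charge. N3 is joined by a single bond to N8, which bears the formal negative charge. N8 is bonded to C1, and C1 carries a double bond to C2. C2 is a methylene end with two hydrogens and no other substituent. The reacting atoms thus read C7, N3, N8, C1, C2 along the chain, with C7 and C2 at its two ends. These two ends share no bond in the reactant. The molecule as a whole is neutral, its two formal charges standing on neighbouring nitrogens. The bonds within the methyl group and the phenyl ring are the same on both sides of the arrow, and C2 has its two hydrogens on both sides. Across the arrow, the new bond C7-C2 forms and joins the two ends of the chain. C1-C2 drops to a single bond. N8-C1 rises to a double bond. C7-N3, a triple bond in the reactant, is drawn as a double bond in the product. What is new in the product is a five-membered ring closed through C7-C2, which carries no formal charge and has C2 as its methylene member, with the methyl group on C7 and the phenyl group on C1. Barriers from the reactant at its lowest located minimum, in electronic energy, in the gas phase, on geometries optimised at B3LYP-D3(BJ)/def2-SVP. From B3LYP-D3(BJ)/def2-SVP to B3LYP-D3(BJ)/def2-TZVP this step's barrier goes from 16.7 kcal/mol to 15.5 kcal/mol: by -1.2 kcal/mol. That move has a median of -1.2 kcal/mol in its class (100 steps computed alike) and runs from -1.5 kcal/mol to -0.8 kcal/mol in eight of ten: this step lies inside that span. For a next step of this class computed alike: add the class's median to the barrier at B3LYP-D3(BJ)/def2-SVP and allow for 0.4 kcal/mol: in eight of ten or more of these steps the sum lay that near the barrier at B3LYP-D3(BJ)/def2-TZVP. For this step the sum is 15.5 kcal/mol and the barrier at B3LYP-D3(BJ)/def2-TZVP 15.5 kcal/mol: 0.0 kcal/mol apart, within the allowance; taken as it is, the barrier at B3LYP-D3(BJ)/def2-SVP misses that at B3LYP-D3(BJ)/def2-TZVP by 1.2 kcal/mol; this step is one of the 100 steps counted.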